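Let us start with what the forecaster could see and what it could not. It saw the two drawn molecules, the list of bonds that change, and the question; it saw no energy, no length and no bond order. We put the same things on the board. Partner A is `[CH2:6]=[CH:8]c1ccccc1F`, which bears C6 and C8, and partner B is `C[C:9](=[O:3])[O:7][OH:5]`, which bears O3, H5, O5, O7 and C9. On the drawn structures, O5 is the outer oxygen of the peroxy group and carries H5. C6 is the methylene end of the vinyl group, and C8 is the carbon joined to the fluorinated ring. In the products O5 sits in a three-membered ring with both carbons, and the former H5 sits on O3 of the acid that leaves.

Now the reasoning. The forecaster pictured a single oxygen transfer in which the proton shift would be a passenger that should finish on the far side of the saddle point. The forecaster judged the peracid to be an ordinary oxidant, and it thought that the fluorine should make the alkene somewhat reluctant. From this it expected a barrier in the usual range for such oxygen transfers. The forecaster argued that the products should lie very low in energy, since two strong carbon-oxygen bonds would replace a weak oxygen-oxygen bond. It therefore expected an early transition state. With that, H5 should still belong to O5 and be stretched only slightly, while its contact to O3 would remain a long one.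

We go to the geometry, and we begin with the proton. In the peracid we find O5-H5 measuring 0.99 Å at the reactant end of the path, and the optimised saddle point has O5-H5 measuring 1.01 Å at the transition state. The forecast of 1.02 Å for O5-H5 came out 0.01 Å too long, which counts as a hit. On the other side of the proton stands O3, where the computed structure shows H5-O3 measuring 1.65 Å. For this contact, the forecast of 1.65 Å for H5-O3 came out exactly right, which counts as a hit.

The heavy atoms come next. At the saddle point, C8-O5 at the transition state, 2.32 Å, is longer than C6-O5, 1.90 Å. The peroxide bond starts from O5-O7 measuring 1.43 Å at the reactant end of the path and arrives at O5-O7 measuring 1.83 Å at the transition state.

How far have the bonds come in electronic terms? A word on definitions: charges are IAO charges and bond orders are Wiberg bond orders in the IAO basis, at B3LYP-D3(BJ)/def2-SVP. For the oxygen-oxygen bond, O5-O7 stands at 48% of its change in bond order at the transition state, and for the bond to the methylene end, C6-O5 stands at 44% of its change in bond order. At the carbon next to the ring, C8-O5 stands at 21% of its change in bond order. For the two bonds of the proton, H5-O3 stands at 11% of its change in bond order and O5-H5 stands at 9% of its change in bond order. Over the whole set, on average the several forming and breaking bonds stand at 27% of their change in bond order. As to where the saddle point lies on the path, the blind forecast that the transition state would be early holds: the saddle point is early.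

We also ask which way charge moves between the two molecules. In the calculation partner A has given up 0.31 e of charge at the transition state.

What remains is the energy. Our convention: barriers are counted from the separated molecules; unless something else is named they are given in enthalpy, in the gas phase, at ωB97M-V/def2-TZVP//B3LYP-D3(BJ)/def2-SVP. For the step as a whole we obtain a reaction energy in enthalpy between the separate, relaxed molecules of the two sides at ωB97M-V/def2-TZVP//B3LYP-D3(BJ)/def2-SVP in the gas phase that comes to -47.8 kcal/mol. The climb to the saddle point comes out as a barrier in enthalpy above the separated molecules at ωB97M-V/def2-TZVP//B3LYP-D3(BJ)/def2-SVP in the gas phase that comes to 24.8 kcal/mol. On this height, the blind forecast of 16.0 kcal/mol for the barrier in enthalpy above the separated molecules at ωB97M-V/def2-TZVP//B3LYP-D3(BJ)/def2-SVP in the gas phase came out 8.8 kcal/mol too low.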